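Reading the groups off the drawing: in `C[c:8]1[n:3][n:1][n:4](-c2cccc(-c3ccccn3)c2)[n:7]1>>C[C:8]#[N+:7][N-:4]c1cccc(-c2ccccn2)c1.[N:3]#[N:1]` a methyl group sits on C8 and a substituted phenyl ring sits on N4. As drawn, from left to right, this step is a loss of dinitrogen from a 2-substituted tetrazole to a nitrile imine. The reactant is a five-membered ring of one carbon and four nitrogens, running C8, N3, N1, N4, N7 and back to C8. N7 lies between the two substituted ring atoms, and N3 and N1 are the adjacent pair carrying no substituent. On the phenyl ring, meta to N4, sits a pyridine ring, joined through the carbon next to the pyridine nitrogen. Two ring bonds break: C8-N3 and N4-N1. No bond forms between atoms that were unbonded in the reactant. N3 and N1 leave as `[N:3]#[N:1]`, with N1-N3 drawn as a triple bond. The other product, `C[C:8]#[N+:7][N-:4]c1cccc(-c2ccccn2)c1`, is an open chain in which C8 is triple-bonded to N7 and N7 is bonded to N4. C8 now has the methyl carbon and N7 as its neighbours, and N4 has N7 and the phenyl carbon. Formal charges appear in this chain, plus on N7 and minus on N4, and the reactant as drawn has none. No structure was relaxed in a solvent model: each such model acts on the gas-phase geometries as they are; every barrier here is an electronic energy at B3LYP-D3(BJ)/def2-SVP; every barrier is taken from the reactant at its lowest located minimum. For this step a barrier of 39.9 kcal/mol in a conductor-like polarizable continuum model of acetonitrile stands beside one of 40.6 kcal/mol in the SMD (solvation model based on density) continuum model of acetonitrile; that makes a shift of +0.7 kcal/mol. Taking the 274 counted steps of the class together, the same change of model shifts the barrier by +1.1 kcal/mol in the median, and by +0.7 kcal/mol to +1.3 kcal/mol in eight of ten; this step is one of the counted; it lies at the lower edge of that span. Should a further step of the class come up, the class's rule gives that step's barrier in the SMD model of acetonitrile as the one in the conductor-like model of acetonitrile plus 1.1 kcal/mol; the margin that goes with the estimate is 0.4 kcal/mol, the farthest that the span runs from its median; the margin tells how well the one model's barrier can stand in for the other's, nothing on either model's accuracy. Taking this step as the case, 39.9 kcal/mol plus 1.1 kcal/mol is 41.0 kcal/mol, beside 40.6 kcal/mol computed in the SMD model of acetonitrile; the two lie 0.4 kcal/mol apart, inside the margin; with nothing added the gap would be 0.7 kcal/mol.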